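Start with the drawn groups. In `N#C[C:3]1=[CH:5][CH:6]=[CH:7]C1` a cyano group sits on C3, in `Cl[C:3]1=[CH:5][CH:6]=[CH:7]C1` a chloro group sits on that same atom, and the partner in both cases is `O=[N+]([O-])[C:2]#[C:4]C(F)(F)F`, with a nitro group on C2 and a trifluoromethyl group on C4. Nothing else differs between the members.

Cyano member as drawn: `N#C[C:3]1=[CH:5][CH:6]=[CH:7]C1.O=[N+]([O-])[C:2]#[C:4]C(F)(F)F>>N#C[C@:3]12C[C@H:7]([CH:6]=[CH:5]1)[C:2]([N+](=O)[O-])=[C:4]2C(F)(F)F`. Chloro member as drawn: `Cl[C:3]1=[CH:5][CH:6]=[CH:7]C1.O=[N+]([O-])[C:2]#[C:4]C(F)(F)F>>O=[N+]([O-])[C:2]1=[C:4](C(F)(F)F)[C@:3]2(Cl)C[C@H:7]1[CH:6]=[CH:5]2`. C3 and C7 are the two ends of the diene in the five-membered ring, tied to each other through a methylene carbon. Two bonds form, C3-C4 and C7-C2, so the atom that carries the changed group gains a new bond itself. In the product C5-C6 rises to a double bond, while C3-C5 and C6-C7 drop to single bonds and C2-C4 drops from a triple to a double bond.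

The forecaster reasoned that the barrier would depend mainly on how electron-rich the diene was at its reacting ends, above all at C7. The forecaster argued that the lone pairs of chlorine would feed the diene and leave it reasonably nucleophilic. It reasoned that a cyano group would pull density out by conjugation and make the diene a poorer partner for the alkyne. The forecaster concluded that the chloro member would have the lower barrier and that the gap to the cyano member could be given a figure.

Energies are given in electronic energy at ωB97M-V/def2-TZVP//B3LYP-D3(BJ)/def2-SVP in the gas phase and a barrier is counted from the separated molecules, unless something else is named. The blind forecast that the chloro member would have the lower barrier holds: the barrier in electronic energy above the separated molecules at ωB97M-V/def2-TZVP//B3LYP-D3(BJ)/def2-SVP in the gas phase for the cyano member, 8.7 kcal/mol, is higher than that for the chloro member, 5.6 kcal/mol. As for the gap, the blind forecast of 3.0 kcal/mol for the gap by which the chloro member would lie below the other, both barriers taken in electronic energy above the separated molecules at ωB97M-V/def2-TZVP//B3LYP-D3(BJ)/def2-SVP in the gas phase, came out 0.1 kcal/mol too small, which counts as a hit. Between the two members, the barrier in electronic energy above the separated molecules at ωB97M-V/def2-TZVP//B3LYP-D3(BJ)/def2-SVP in the gas phase of the chloro member lies 3.1 kcal/mol below that of the cyano member.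

Now the transition states, one bond at a time. The changed group stands on C3. The bond to look at next is C3-C4. C3-C4 at the transition state of the cyano member, 2.42 Å, is shorter than that bond at the transition state of the chloro member, 2.46 Å. The other diene end is C7, and the bond to check there is C7-C2. C7-C2 at the transition state of the cyano member, 2.20 Å, is shorter than C3-C4, 2.42 Å, and C7-C2 at the transition state of the chloro member, 2.22 Å, is shorter than C3-C4, 2.46 Å.

Next, how far the bonds have come. For this, the bond orders are of Wiberg's kind, in the IAO basis, at B3LYP-D3(BJ)/def2-SVP. Across the pair, the two members are about the same in the C7-C2 distance, the share of its change in bond order that C3-C4 has made and the share of its change in bond order that C7-C2 has made, all at the transition state. Along the path, the transition state is early in both members.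

Then where the step ends. At the product side, the reaction energy in electronic energy between the separate, relaxed molecules of the two sides at ωB97M-V/def2-TZVP//B3LYP-D3(BJ)/def2-SVP in the gas phase for the cyano member, -51.2 kcal/mol, is higher than that for the chloro member, -56.3 kcal/mol.

One more look at the two barriers, by the method of the geometries. The barrier in electronic energy above the separated molecules at B3LYP-D3(BJ)/def2-SVP in the gas phase for the cyano member, 3.9 kcal/mol, is higher than that for the chloro member, 0.3 kcal/mol.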